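How far along its path does the saddle point lie when a ketene that carries bromine meets an aldehyde with a methoxy-ended chain?

Let us begin with what the drawing itself tells us: the groups on and beside the atoms that react. The reaction as drawn is `O=[C:7]=[CH:5]Br.COCC[CH:6]=[O:4]>>COCC[C@@H:6]1[C@@H:5](Br)[C:7](=O)[O:4]1`. Look at the ketene, `O=[C:7]=[CH:5]Br`. Its carbon C7 stands between two double bonds, one to its oxygen and one to C5, and it carries no other group. C5 carries one bromine and one hydrogen. Now look at the aldehyde, `COCC[CH:6]=[O:4]`. Its carbonyl carbon C6 carries one hydrogen and a chain, and O4 is the carbonyl oxygen, with nothing else on it. The chain on C6 consists of two methylene groups and then an ether oxygen that ends in a methyl group. So the bromine stands directly on a reacting carbon, while the ether oxygen stands two methylene groups away from one.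

As drawn, from left to right, this step is a [2+2] cycloaddition of a ketene with a carbonyl compound to a beta-lactone.

Now read across the arrow. Two bonds form. The new bond C5-C6 joins the bromine-bearing carbon of the ketene to the carbonyl carbon of the aldehyde. The new bond C7-O4 joins the central carbon of the ketene to the aldehyde oxygen. C5-C7 drops to a single bond, and C6-O4 drops to a single bond. The oxygen that C7 holds on the left stays on it as a carbonyl oxygen on the right.

The product, `COCC[C@H:6]1[O:4][C:7](=O)[C@@H:5]1Br`, holds a four-membered ring with one oxygen in it. Walk round that ring from O4 and you meet C7, C5 and C6, and then O4 again. In the ring, C7 is the carbonyl carbon, C5 still carries its bromine and hydrogen, and C6 still carries its hydrogen and the methoxy-ended chain. The drawing gives C5 and C6 each a defined configuration. How far have C5-C6 and C7-O4 come at the saddle point of this step, and where does that stand among steps of its class?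

Counted from the complex of the two partners, the energies are electronic, at B3LYP-D3(BJ)/def2-SVP in the gas phase; how far a bond has come is measured by the share made of its change in Wiberg bond order from end to end of the path. The step has a barrier of 19.7 kcal/mol and a reaction energy of -29.9 kcal/mol. The saddle point in numbers: C5-C6 2.34 Å (bond order 0.29) and C7-O4 1.74 Å (bond order 0.47). 37%: so far, on the mean, the two forming bonds have come at the saddle point; over 342 steps of the class, computed alike, the median is 34%, and the middle eight tenths run from 29% to 41%: this step lies inside that span. Of these steps the half with a reaction energy of -30.7 kcal/mol or under has its saddle points at a median of 32%, the other half at 36%: 4 points apart, the more downhill half the less far along, but step by step the tie is weak (a correlation of +0.33 between reaction energy and progress; under +0.50): in this class the two halves do not part clearly; this step is of the less downhill half. Beside two other classes computed alike, from the most downhill on, each with its median reaction energy and the median of how far the bonds have come at its saddle points: 158 steps of the kind a 1,3-dipolar cycloaddition of an azimine to an alkyne: -51.5 kcal/mol, 30%; this step's own class, 342 steps: -30.7 kcal/mol, 34%; 34 steps of the kind a [2+2] cycloreversion of a beta-lactam to an alkene and an isocyanate: +13.8 kcal/mol, 66%. Eight of ten or more of the steps of this step's class keep within 7 points of its median; allow for as much on a next step of the class.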